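`C[C:2]1=[CH:7]C[CH:4]=[CH:1]1.COC(=O)C[CH:6]=[O:3]`

We begin with the ring of six atoms in which the bonds change: C7, C2, C1, C4, O3 and C6. Let us write the whole step on the board, `C[C:2]1=[CH:7]C[CH:4]=[CH:1]1.COC(=O)C[CH:6]=[O:3]>>COC(=O)C[C@@H:6]1[C@@H:7]2C[C@@H:4]([CH:1]=[C:2]2C)[O:3]1`, and walk around it. The step drawn here, read from left to right, is a hetero-Diels-Alder reaction of a diene with a heterodienophile. On the left, the five-membered ring of `C[C:2]1=[CH:7]C[CH:4]=[CH:1]1` holds C2 and C7 in one double bond and C1 and C4 in the other, with the methyl group on C2. The partner `COC(=O)C[CH:6]=[O:3]` brings the carbonyl C6-O3, and C6 carries a methylene and then the ester group.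

Two bonds form: C7-C6 forms, and C4-O3 forms. C6-O3 drops to a single bond, C7-C2 drops to a single bond, C1-C4 drops to a single bond, and C2-C1 rises to a double bond. The transition state in this calculation is exo.

Now our questions. How high is the barrier at this one saddle point? In which kind of energy do we quote it, and from which zero do we count?

We settle the convention first: unless something else is named, an energy here is an electronic energy at ωB97M-V/def2-TZVP on geometries from B3LYP-D3(BJ)/def2-SVP in the gas phase and a barrier is counted from the separated molecules. On that footing the step has a 17.8 kcal/mol barrier at ωB97M-V/def2-TZVP//B3LYP-D3(BJ)/def2-SVP in the gas phase, in electronic energy, above the separated molecules.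

Let us go through the kinds of energy at this saddle point, one at a time, keeping our zero in place. Zero-point energy brings us to a 20.1 kcal/mol barrier at ωB97M-V/def2-TZVP//B3LYP-D3(BJ)/def2-SVP in the gas phase, in electronic energy with zero-point energy, above the separated molecules. Enthalpy is the next entry, with a 19.3 kcal/mol barrier at ωB97M-V/def2-TZVP//B3LYP-D3(BJ)/def2-SVP in the gas phase, in enthalpy, above the separated molecules. Then comes free energy, where the step shows a 33.2 kcal/mol barrier at ωB97M-V/def2-TZVP//B3LYP-D3(BJ)/def2-SVP in the gas phase, in free energy (harmonic, 1 atm), above the separated molecules. Treating the low modes after Grimme, we arrive at a 34.1 kcal/mol barrier at ωB97M-V/def2-TZVP//B3LYP-D3(BJ)/def2-SVP in the gas phase, in free energy (low modes after Grimme, 1 atm), above the separated molecules.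

The standard state of a free energy names the reference at which each species is taken to stand, and for dissolved species that reference is a fixed molar concentration in place of a fixed gas pressure. At that reference, the harmonic treatment offers a 31.3 kcal/mol barrier at ωB97M-V/def2-TZVP//B3LYP-D3(BJ)/def2-SVP in the gas phase, in free energy (harmonic, 1 M), above the separated molecules. With Grimme's low modes at the same reference, we write down a 32.2 kcal/mol barrier at ωB97M-V/def2-TZVP//B3LYP-D3(BJ)/def2-SVP in the gas phase, in free energy (low modes after Grimme, 1 M), above the separated molecules.

From where is the barrier counted? So far our zero is the pair of separated molecules. The two partners also form a complex, and that complex is the minimum at the reactant end of the path, a starting point of its own. From this second zero, the electronic energy gives a 24.3 kcal/mol barrier at ωB97M-V/def2-TZVP//B3LYP-D3(BJ)/def2-SVP in the gas phase, in electronic energy, above the complex of the two partners. Grimme's low modes at the molar reference give a 26.9 kcal/mol barrier at ωB97M-V/def2-TZVP//B3LYP-D3(BJ)/def2-SVP in the gas phase, in free energy (low modes after Grimme, 1 M), above the complex of the two partners.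

How far apart do the two zeros lie? Counted from the complex of the two partners the barrier in electronic energy at B3LYP-D3(BJ)/def2-SVP in the gas phase is 9.2 kcal/mol higher than counted from the separated molecules. One caution: in a basis of this size each partner borrows the other's basis functions once the two are close, which lowers the complex and the transition state by a few kcal/mol against the separated molecules (basis-set superposition).

Where does the step lead? The path has a reaction energy of -3.7 kcal/mol at B3LYP-D3(BJ)/def2-SVP in the gas phase, in electronic energy, between the minima at the two ends of the path. It also has a reaction energy of -8.5 kcal/mol at ωB97M-V/def2-TZVP//B3LYP-D3(BJ)/def2-SVP in the gas phase, in electronic energy, between the minima at the two ends of the path.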